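Question: how high is the barrier for closing the four-membered ring of `CC1OC(=N)O1` from `CC=O` and `N=C=O`, what does the transition state look like, and how did a forecast made from the structures alone compare with the calculation?

The forecaster could see the two starting molecules, the product and the bonds that change; it could see no energy, no length and no bond order of the calculation. The labelled reaction is `C[CH:9]=[O:2].N=[C:3]=[O:6]>>C[CH:9]1[O:6][C:3](=N)[O:2]1`. To name the molecules, partner A is `C[CH:9]=[O:2]`, which bears O2 and C9, and partner B is `N=[C:3]=[O:6]`, which bears C3 and O6. The drawn structures tell the bookkeeping. C9-O6 forms and O2-C3 forms, and the four reacting atoms make up a ring of four. C9-O2 drops to a single bond, and C3-O6 drops to a single bond. The carbon-nitrogen double bond stays outside the new ring, and the methyl group stays on C9.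

From these structures the forecaster reasoned that O2 would act as the nucleophilic end with its lone pairs. It reasoned that C3 should be the electrophilic site because it stands between a nitrogen and an oxygen. The forecaster therefore expected the contact of O2 with C3 to be the more advanced one at the transition state, and it expected the contact of C9 with O6 to lag and to remain the longer of the two. On the energy, the forecaster argued that a small ring with two oxygens made from two stable carbonyl groups should bring no great release of energy, and it expected the climb to be a high one for that reason. The forecaster judged that the transition state would lie about midway along the path in overall bond reorganization.

Now the calculation, beginning with geometry. The saddle point shows C9-O6 at 1.86 Å and O2-C3 at 1.78 Å at the transition state. For comparison, the ring once closed has C9-O6 at 1.44 Å at the product end of the path and O2-C3 at 1.38 Å. How far have the two new bonds come at the saddle point? A convention is needed: by bond order is meant the Wiberg bond order in the IAO basis, by charge the IAO charge, at B3LYP-D3(BJ)/def2-SVP. On that scale the bond order of C9-O6 at the transition state, 0.38, and that of O2-C3, 0.40, are about the same. The calculation also finds that along the path C9-O6 and O2-C3 change together, and that the path runs in one stage. The two bonds that give up their double-bond character show a bond order of 1.28 for C9-O2 at the transition state and a bond order of 1.40 for C3-O6.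

The energies need a convention as well: barriers are counted from the complex of the two partners; unless something else is named they are given in electronic energy, in the gas phase, at ωB97M-V/def2-TZVP//B3LYP-D3(BJ)/def2-SVP. The calculation gives a 47.8 kcal/mol barrier in electronic energy above the complex of the two partners at ωB97M-V/def2-TZVP//B3LYP-D3(BJ)/def2-SVP in the gas phase. For the ring itself it gives a reaction energy of 12.8 kcal/mol in electronic energy between the minima at the two ends of the path at ωB97M-V/def2-TZVP//B3LYP-D3(BJ)/def2-SVP in the gas phase. What does it cost to bend each molecule into its shape at the saddle point? According to the calculation, the electronic distortion energy of partner B at B3LYP-D3(BJ)/def2-SVP in the gas phase, 18.3 kcal/mol, is larger than that of partner A, 10.4 kcal/mol.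

The verdicts go item by item. On the height of the climb, the blind forecast of 35.0 kcal/mol for the barrier in electronic energy above the complex of the two partners at ωB97M-V/def2-TZVP//B3LYP-D3(BJ)/def2-SVP in the gas phase came out 12.8 kcal/mol too low. On the place of the saddle point along the path, the blind forecast that the transition state would be central holds: this is a central transition state. On the bond from the aldehyde carbon to the oxygen of partner B, the blind forecast of 2.05 Å for C9-O6 at the transition state came out 0.19 Å too long. On the other new bond, the forecast of 1.70 Å for O2-C3 came out 0.08 Å too short, which counts as a hit.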